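Start with the groups on the reacting atoms in `C[C:2](=[CH2:6])[CH:5]=[O:9].CCO[CH:1]=[CH2:7]>>CCO[C@@H:1]1[O:9][CH:5]=[C:2](C)[CH2:6][CH2:7]1`. C2 carries a methyl group and stands between the methylene end C6 and the aldehyde carbon C5, which holds O9. In the other molecule, C1 carries the ethoxy group and C7 is a bare methylene end. The step drawn here, read from left to right, is a hetero-Diels-Alder reaction of a heterodiene with an alkene. Two bonds form, C6-C7 and O9-C1, and a six-membered ring closes. C2-C5 rises to a double bond, while C6-C2, C5-O9 and C7-C1 each drop to a single bond. The transition state is the exo one, with the ethoxy group as reference, and its reacting atoms form a ring of six.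

The forecaster reasoned that the ethoxy group would build positive character at C1 and pair it with O9. C7 should turn nucleophilic toward an electron-poor C6. From that pairing the forecaster expected a barrier typical of a cycloaddition between such partners.

For the numbers that come, what follows is electronic energy at ωB97M-V/def2-TZVP on geometries from B3LYP-D3(BJ)/def2-SVP in the gas phase, with each barrier counted from the separated molecules, wherever nothing else is named. The calculation finds a 22.2 kcal/mol barrier at ωB97M-V/def2-TZVP//B3LYP-D3(BJ)/def2-SVP in the gas phase, in electronic energy, above the separated molecules. The blind forecast of 22.0 kcal/mol for the barrier in electronic energy above the separated molecules at ωB97M-V/def2-TZVP//B3LYP-D3(BJ)/def2-SVP in the gas phase turned out 0.2 kcal/mol too low, which counts as a hit.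

The count can also start at the complex of the two partners, the minimum at the reactant end of the path. From that minimum the path shows a 21.1 kcal/mol barrier at ωB97M-V/def2-TZVP//B3LYP-D3(BJ)/def2-SVP in the gas phase, in electronic energy, above the complex of the two partners. Next, the gap between the two zeros. Counted from the complex of the two partners the barrier in electronic energy at B3LYP-D3(BJ)/def2-SVP in the gas phase is 1.3 kcal/mol higher than counted from the separated molecules. One caution: in a basis of this size each partner borrows the other's basis functions once the two are close, which lowers the complex and the transition state by a few kcal/mol against the separated molecules (basis-set superposition).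

Now hold the structures fixed and swap the method. Keeping the structures of the saddle point and of the minima on both sides as B3LYP-D3(BJ)/def2-SVP gave them, the barrier in electronic energy above the separated molecules in the gas phase is 14.1 kcal/mol at B3LYP-D3(BJ)/def2-SVP, 13.8 kcal/mol at B3LYP-D3(BJ)/6-31G(d), 20.6 kcal/mol at ωB97X-D/6-311+G(d,p) and 22.2 kcal/mol at ωB97M-V/def2-TZVP. Taking one method at a time, going from B3LYP-D3(BJ)/def2-SVP to B3LYP-D3(BJ)/6-31G(d)//B3LYP-D3(BJ)/def2-SVP, in electronic energy in the gas phase, moves the barrier, counted from the separated molecules, by 0.3 kcal/mol: the two values count as about the same. Going from B3LYP-D3(BJ)/def2-SVP to ωB97X-D/6-311+G(d,p)//B3LYP-D3(BJ)/def2-SVP, in electronic energy in the gas phase, raises the barrier, counted from the separated molecules, by 6.5 kcal/mol.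

That leaves the question of where the step leads. The forecaster reasoned that two pi bonds would be traded for two sigma bonds, one of them a carbon-oxygen bond. It expected the lost conjugation of the aldehyde partner to pay back part of that gain. It thought the strong carbonyl pi bond would also eat into the energy released.

The path ends with a reaction energy of -32.9 kcal/mol at ωB97M-V/def2-TZVP//B3LYP-D3(BJ)/def2-SVP in the gas phase, in electronic energy, between the minima at the two ends of the path. The same path shows a reaction energy of -31.1 kcal/mol at B3LYP-D3(BJ)/def2-SVP in the gas phase, in electronic energy, between the minima at the two ends of the path. The step also has a reaction energy of -33.0 kcal/mol at ωB97M-V/def2-TZVP//B3LYP-D3(BJ)/def2-SVP in the gas phase, in electronic energy, between the separate, relaxed molecules of the two sides. The blind forecast of -21.0 kcal/mol for the reaction energy in electronic energy between the separate, relaxed molecules of the two sides at ωB97M-V/def2-TZVP//B3LYP-D3(BJ)/def2-SVP in the gas phase turned out 12.0 kcal/mol too high.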